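Question: how does `C[C@H]1N[C@H]1[C@H:7]1[CH2:6]N1` give up dihydrogen to become `C[C@H]1N[C@H]1C1=CN1`, where on the path does the transition state lie, and how high is the barrier?

The reactant is made of two three-membered rings, each holding one nitrogen, joined by a single bond between two ring carbons. One ring carries a methyl group and takes no part. In the other ring, C7 is the carbon that bears the neighbouring ring as its substituent; it is also bonded to the ring nitrogen, to C6 and to H7. C6 is the methylene carbon of the same ring, bonded to the nitrogen, to C7 and to H6. With labels the reaction is `C[C@H]1N[C@H]1[C@@H:7]1N[CH2:6]1>>C[C@H]1N[C@H]1[C:7]1=[CH:6]N1.[H][H]`. C7-H7 breaks, C6-H6 breaks, and H7-H6 forms. C7-C6 rises to a double bond inside the small ring. The four reacting atoms close a ring of four at the transition state.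

From the structures alone, the forecaster reasoned that two carbon-hydrogen bonds would be given up for one bond between the hydrogens and one pi bond confined to a small ring. It reasoned that such a trade should be costly, so the transition state should sit toward the product side. The forecaster argued that the hydrogen on the more substituted carbon should be the more weakly bound one. It expected any build-up of positive or radical character to be tolerated more easily at C7, so C7-H7 should stretch ahead of C6-H6. The forecaster thought that losing only one hydrogen would lead to no stable intermediate, so the path should run without a pause. For the height, the forecaster judged that four-centre eliminations of this kind should be very demanding, and it expected the unsaturated small ring to add to the cost.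

Two conventions are needed to follow the path. On the energies, barriers are counted from the minimum at the reactant end of the path; unless something else is named they are given in electronic energy, in the gas phase, at B3LYP-D3(BJ)/def2-SVP. On the bonds, by bond order is meant the Wiberg bond order in the IAO basis, by charge the IAO charge.

The place to look on the reactant side is the pair of carbon-hydrogen bonds and the gap between H7 and H6: 24% into the stretch of the path in which the bonds change, the electronic energy at B3LYP-D3(BJ)/def2-SVP in the gas phase stands at 92.7 kcal/mol above the minimum at the reactant end of the path; H7-H6 is 1.46 Å long (bond order 0.05), C7-H7 is 1.73 Å long (0.61), C6-H6 is 1.12 Å long (0.87).

Next comes the top of the path. The calculation gives a barrier of 123.9 kcal/mol in electronic energy above the minimum at the reactant end of the path at B3LYP-D3(BJ)/def2-SVP in the gas phase. On the same geometries the calculation gives a barrier of 129.5 kcal/mol in electronic energy above the minimum at the reactant end of the path at ωB97M-V/def2-TZVP//B3LYP-D3(BJ)/def2-SVP in the gas phase. On the height: the blind forecast of 115.0 kcal/mol for the barrier in electronic energy above the minimum at the reactant end of the path at B3LYP-D3(BJ)/def2-SVP in the gas phase came out 8.9 kcal/mol too low.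

Where does this summit stand among the bond changes? In the calculation, the transition state lies at 55% of the stretch of the path in which the bonds change. On its position: the blind forecast that the transition state would be late holds: judged by how far the bond changes have come, the transition state is late.

Beyond the summit the thing to watch is the departing pair of hydrogens and what still ties them to the two carbons: 77% into the stretch of the path in which the bonds change, the electronic energy at B3LYP-D3(BJ)/def2-SVP in the gas phase stands at 117.7 kcal/mol above the minimum at the reactant end of the path; H7-H6 is 0.81 Å long (bond order 0.82), C7-H7 is 2.31 Å long (0.02), C6-H6 is 1.81 Å long (0.13).

Do the two carbon-hydrogen bonds go one by one? On the sequence: the blind forecast that C7-H7 would change before C6-H6 along the path has the numbers leaning in its favour: they put C7-H7 ahead, though not by enough on every measure for a firm call. On the shape of the path: the forecast that the path would run in one stage holds: along the path the bonds change in one stage.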